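`C=[CH:5][O:4][N:7](C)[C:9](N)=O`

What has to be known about a step before any number is worth hearing? The atoms involved. Three of them, C5, O4 and N7, form the ring of reacting atoms at the saddle point. The whole change is `C=[CH:5][O:4][N:7](C)[C:9](N)=O>>C=[CH:5][N+:7](C)([O-:4])[C:9](N)=O`.

In the reactant `C=[CH:5][O:4][N:7](C)[C:9](N)=O`, the vinyl carbon C5 is bonded to O4, and O4 is bonded to N7. N7 also carries a methyl group and the carbonyl carbon C9. In the product `C=[CH:5][N+:7](C)([O-:4])[C:9](N)=O`, C5 is bonded to N7, the nitrogen bears a formal positive charge with four substituents, and O4 remains on N7 alone with a formal negative charge. So the drawn structures demand two events: N7-C5 forms and C5-O4 breaks. The vinyl group moves from oxygen to the neighbouring nitrogen, while the bond between O4 and N7 is present on both sides.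

How high is the saddle point above the reactant? And where does the product lie against the reactant? Before any answer, the sceptic asks what kind of number is on offer. A convention comes in here: what follows is electronic energy at B3LYP-D3(BJ)/def2-SVP in the gas phase wherever nothing else is named, with each barrier counted from the minimum at the reactant end of the path.

At the level where the geometries were optimised, the calculation gives a 57.3 kcal/mol barrier in electronic energy above the minimum at the reactant end of the path at B3LYP-D3(BJ)/def2-SVP in the gas phase. For the two ends of the path it gives a reaction energy of 24.8 kcal/mol in electronic energy between the minima at the two ends of the path at B3LYP-D3(BJ)/def2-SVP in the gas phase.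

That is one level. How much do these two numbers move when another functional and another basis set are applied to the saddle point and the minima already found?

Take the next functional by name. The calculation gives a 56.3 kcal/mol barrier in electronic energy above the minimum at the reactant end of the path at M06-2X/def2-TZVP//B3LYP-D3(BJ)/def2-SVP in the gas phase. For the product against the reactant it gives a reaction energy of 22.7 kcal/mol in electronic energy between the minima at the two ends of the path at M06-2X/def2-TZVP//B3LYP-D3(BJ)/def2-SVP in the gas phase.

Then the third functional, with the same basis set as the second. Here the calculation gives a 55.7 kcal/mol barrier in electronic energy above the minimum at the reactant end of the path at ωB97M-V/def2-TZVP//B3LYP-D3(BJ)/def2-SVP in the gas phase, and beside it a reaction energy of 22.3 kcal/mol in electronic energy between the minima at the two ends of the path at ωB97M-V/def2-TZVP//B3LYP-D3(BJ)/def2-SVP in the gas phase.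

What remains to be asked is the shift of the barrier against the geometry's own level. By the calculation, going from B3LYP-D3(BJ)/def2-SVP to ωB97M-V/def2-TZVP//B3LYP-D3(BJ)/def2-SVP, in electronic energy in the gas phase, lowers the barrier, counted from the minimum at the reactant end of the path, by 1.5 kcal/mol.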